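In `CO/[CH:6]=[CH:2]/C=O` the two alkene carbons carry different groups: C6 bears a methoxy group and C2 bears a formyl group. The partner `C[C:1](=[O:8])[O:10][OH:7]` is a peracid in which O7, the outer oxygen of the peroxide unit, carries H7, while O10 links the peroxide to the carbonyl carbon C1, whose carbonyl oxygen is O8. In the labelled reaction `CO/[CH:6]=[CH:2]/C=O.C[C:1](=[O:8])[O:10][OH:7]>>CO[C@@H:6]1[C@@H:2](C=O)[O:7]1.C[C:1]([OH:8])=[O:10]`, O7 ends up in a three-membered ring. C6-O7 forms and C2-O7 forms, and the proton finds a new partner as H7-O8 forms. In exchange, O7-H7 breaks and O7-O10 breaks. C6-C2 and C1-O8 drop to single bonds, C1-O10 rises to a double bond, and acetic acid, `CC(=O)O`, leaves beside the epoxide `CO[C@H]1O[C@@H]1C=O`. At the calculated saddle point, the formyl group is s-cis to the reacting C6-C2 double bond.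

From the structures alone, the forecaster reasoned that the methoxy group would make the alkene a better partner for an incoming oxygen. It reasoned that the formyl group would pull the opposite way and cancel part of that effect. The forecaster concluded that the alkene should react about as an unactivated one would. The s-cis arrangement was expected to add a small cost to the climb. For the reaction energy, the forecaster argued that a weak peroxide bond and a pi bond would be traded for two strong carbon-oxygen bonds. It thought that the loss of conjugation would take back some of that release.

A convention for the energies is needed at this point: unless something else is named, an energy here is an electronic energy at ωB97M-V/def2-TZVP on geometries from B3LYP-D3(BJ)/def2-SVP in the gas phase, and a barrier is counted from the separated molecules. For this oxygen transfer the calculation gives a barrier of 27.5 kcal/mol in electronic energy above the separated molecules at ωB97M-V/def2-TZVP//B3LYP-D3(BJ)/def2-SVP in the gas phase. On the height of the climb, the blind forecast of 15.0 kcal/mol for the barrier in electronic energy above the separated molecules at ωB97M-V/def2-TZVP//B3LYP-D3(BJ)/def2-SVP in the gas phase lies 12.5 kcal/mol under the calculated value. Across the whole step the two sides are separated by a reaction energy in electronic energy between the separate, relaxed molecules of the two sides at ωB97M-V/def2-TZVP//B3LYP-D3(BJ)/def2-SVP in the gas phase that comes to -43.8 kcal/mol. The blind forecast of -52.0 kcal/mol for the reaction energy in electronic energy between the separate, relaxed molecules of the two sides at ωB97M-V/def2-TZVP//B3LYP-D3(BJ)/def2-SVP in the gas phase lies 8.2 kcal/mol under the calculated value.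

The same saddle point can also be referred to another starting point. The two partners form a complex on their approach, and from there one finds a barrier of 31.6 kcal/mol in electronic energy above the complex of the two partners at ωB97M-V/def2-TZVP//B3LYP-D3(BJ)/def2-SVP in the gas phase. At the level of the geometries themselves, counted from the complex of the two partners the barrier in electronic energy at B3LYP-D3(BJ)/def2-SVP in the gas phase is 7.5 kcal/mol higher than counted from the separated molecules. One caution: in a basis of this size each partner borrows the other's basis functions once the two are close, which lowers the complex and the transition state by a few kcal/mol against the separated molecules (basis-set superposition).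

The level of theory is the next thing to vary, with all geometries kept fixed: on the geometries optimised at B3LYP-D3(BJ)/def2-SVP, the saddle point's and those of the minima on both sides, the barrier in electronic energy above the separated molecules in the gas phase comes to 14.0 kcal/mol at B3LYP-D3(BJ)/def2-SVP, 13.5 kcal/mol at B3LYP-D3(BJ)/6-31G(d), 31.0 kcal/mol at M06-2X/def2-TZVP, 23.9 kcal/mol at ωB97X-D/6-311+G(d,p) and 27.5 kcal/mol at ωB97M-V/def2-TZVP. Against the geometry's own level, in electronic energy in the gas phase, the change from B3LYP-D3(BJ)/def2-SVP to B3LYP-D3(BJ)/6-31G(d)//B3LYP-D3(BJ)/def2-SVP moves the barrier, counted from the separated molecules, by 0.5 kcal/mol, which counts as about the same. For the two remaining functionals, in electronic energy in the gas phase, the change from B3LYP-D3(BJ)/def2-SVP to ωB97X-D/6-311+G(d,p)//B3LYP-D3(BJ)/def2-SVP raises the barrier, counted from the separated molecules, by 9.9 kcal/mol, and in electronic energy in the gas phase, the change from B3LYP-D3(BJ)/def2-SVP to M06-2X/def2-TZVP//B3LYP-D3(BJ)/def2-SVP raises the barrier, counted from the separated molecules, by 17.0 kcal/mol.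

The medium comes at the end. For acetonitrile, going from the gas phase to a conductor-like polarizable continuum model of acetonitrile at B3LYP-D3(BJ)/def2-SVP, in electronic energy, lowers the barrier, counted from the separated molecules, by 1.7 kcal/mol, whereas going from the gas phase to the SMD (solvation model based on density) continuum model of acetonitrile at B3LYP-D3(BJ)/def2-SVP, in electronic energy, moves the barrier, counted from the separated molecules, by 0.7 kcal/mol, which counts as about the same. For toluene, going from the gas phase to a conductor-like polarizable continuum model of toluene at B3LYP-D3(BJ)/def2-SVP, in electronic energy, moves the barrier, counted from the separated molecules, by 0.8 kcal/mol, which counts as about the same, and going from the gas phase to the SMD (solvation model based on density) continuum model of toluene at B3LYP-D3(BJ)/def2-SVP, in electronic energy, moves the barrier, counted from the separated molecules, by 0.3 kcal/mol, which counts as about the same.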